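`CCN[C:2](O[CH3:9])=[O:8]`

The question is what has to happen to C2-C9, O8-H9, C9-H9 and C2-O8 in `CCN[C:2](O[CH3:9])=[O:8]>>CCN[C@@:2]1([OH:8])O[CH2:9]1`. Sorted by what happens to the bonds, this step stands with steps that start from one molecule, from two public data sets, recomputed at one level, in which likewise a carbon-carbon bond forms, a hydrogen-oxygen bond forms, a carbon-hydrogen bond breaks and a carbon-oxygen double bond becomes a single bond. The sorting looks at the changing bonds and at which of them share an atom, at nothing beyond in the molecule; the members hold up to 10 non-hydrogen atoms.

C2-C9 forms, O8-H9 forms, C9-H9 breaks and C2-O8 drops to a single bond. The reactant is a carbamate with three groups on the carbonyl carbon C2: the double-bonded oxygen O8, an ethylamino group and a methoxy group. C9 is the methyl carbon of that methoxy group and bears three hydrogens, of which H9 is one. In the reactant, C2 and C9 are each bonded to the methoxy oxygen and not to one another. At the saddle point the reacting atoms C2, C9, H9 and O8 form a ring of four atoms. The product is an oxirane, whose three-membered ring is made of C2, C9 and the former methoxy oxygen. O8 is now a hydroxyl group on C2, with the former H9 as its hydrogen. C2 bears four different groups, the hydroxyl group, the ethylamino group and the two ring atoms, and is drawn as a stereocentre with one configuration. C9 is a ring methylene with two hydrogens.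

In this class one molecule passes through the saddle point; level, geometries and harmonic frequencies: B3LYP-D3(BJ)/def2-SVP, gas phase; both barriers count from the minimum at the reactant end of the path. Zero-point energy is what a molecule's vibrations keep at absolute zero; a barrier takes in its change from starting point to saddle point. This step's barrier is 83.4 kcal/mol in electronic energy and 81.3 kcal/mol with zero-point energy: a correction of -2.1 kcal/mol. In the 96 steps counted for this class the median correction is -3.5 kcal/mol, four in five from -4.5 kcal/mol to -2.6 kcal/mol; this step's correction lies over that range. An estimate for a further step of the class: its electronic barrier with 3.5 kcal/mol taken off, give or take 1.0 kcal/mol; at least four counted steps in five bear that out. 83.4 kcal/mol less 3.5 kcal/mol leaves 79.9 kcal/mol; computed: 81.3 kcal/mol; the gap, 1.4 kcal/mol, lies outside the margin.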